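Let us put the two molecules on the board and take our time reading them. In `ClC=[C:5]=[O:2]` a chlorine sits on the carbon next to C5, and on its other side C5 carries a double bond to O2. In `CC(C)[CH:3]=[C:8]=O` an isopropyl group sits on C3, which also carries a hydrogen and a double bond to C8, and C8 has its own oxygen. C5 and C8 each stand between two double bonds.

Now the right-hand side, `CC(C)[C@@H:3]1/[C:5](=C/Cl)[O:2][C:8]1=O`. The molecule as drawn holds a four-membered ring. Going round it we meet C3, C5, O2 and C8. The isopropyl group stays on C3, C8 keeps its oxygen as a carbonyl group, and C5 now bears a double bond to the carbon that carries the chlorine. Two bonds form, C3-C5 and C8-O2. C3-C8 drops to a single bond, and C5-O2 drops to a single bond as well.

The step drawn here, read from left to right, is a [2+2] cycloaddition of two ketenes to a 4-alkylidene beta-lactone (the diketene type).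

Here is what a forecaster working from the structures alone expected. The forecaster reasoned that the chlorine would make C5 strongly electrophilic. It thought that the isopropyl group would raise the nucleophilicity of C3. Attack of C3 on C5 should then be the natural opening event. That attack would build up negative charge in an enolate-like fragment on O2 and positive character at C8. O2 would swing in to close the ring onto C8 only once the carbon-carbon bond was well advanced. The forecaster pictured this closure as a second stage behind the transition state, still inside the same elementary step. It judged that the first bond would be substantially formed at the top while the second had barely started. It concluded that the transition state should lie central. The forecaster reasoned that well matched partners should lower the barrier, and that distorting both ketenes and separating charge should cost real energy. It guessed a value that weighed the two against each other.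

Those are the expectations on the board. Now we turn to the calculation and follow the reaction along its path, from the reactant end onward. Two conventions go up in the corner of the board. Energies are given in electronic energy at B3LYP-D3(BJ)/def2-SVP in the gas phase, unless something else is named, and a barrier is counted from the complex of the two partners. Charges are IAO charges and bond orders are Wiberg bond orders in the IAO basis.

Our attention stays on C3-C5 and C8-O2, and at each stop we read off a length and a bond order for both. We begin near the reactant end and ask where the atoms stand. 1% into the stretch of the path in which the bonds change, the electronic energy at B3LYP-D3(BJ)/def2-SVP in the gas phase stands at 5.1 kcal/mol above the complex of the two partners; C3-C5 is 2.51 Å long (bond order 0.09), C8-O2 is 2.97 Å long (0.02).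

Next we go to the top of the path. Where does the transition state lie? The transition state lies at 50% of the stretch of the path in which the bonds change. How high is it? The climb to it comes out as a barrier of 15.4 kcal/mol in electronic energy above the complex of the two partners at B3LYP-D3(BJ)/def2-SVP in the gas phase. Beside that figure stands a barrier of 14.3 kcal/mol in electronic energy above the complex of the two partners at ωB97M-V/def2-TZVP//B3LYP-D3(BJ)/def2-SVP in the gas phase. The blind forecast of 22.0 kcal/mol for the barrier in electronic energy above the complex of the two partners at B3LYP-D3(BJ)/def2-SVP in the gas phase was 6.6 kcal/mol too high. As for the place of the saddle point, the blind forecast that the transition state would be central holds: judged by how far the bond changes have come, the transition state is central. How do the two new bonds stand against each other up there? C3-C5 is further along than C8-O2 at the transition state.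

We go over the top now and look once more at the same two bonds, with the same two questions of length and bond order. 74% into the stretch of the path in which the bonds change, the electronic energy at B3LYP-D3(BJ)/def2-SVP in the gas phase stands at 6.5 kcal/mol above the complex of the two partners; C3-C5 is 1.54 Å long (bond order 0.89), C8-O2 is 1.92 Å long (0.49). At 74% of that stretch the path is not yet at its end: the energy there lies 38.1 kcal/mol above the minimum at the product end of the path. The calculation gives a reaction energy of -31.6 kcal/mol in electronic energy between the minima at the two ends of the path at B3LYP-D3(BJ)/def2-SVP in the gas phase.

Do the two new bonds change together or one after the other? C3-C5 is half changed at 35% of the stretch of the path in which the bonds change. C8-O2 is half changed at 75% of that stretch. Concerning the sequence, the blind forecast that C3-C5 would change before C8-O2 along the path holds: along the path C8-O2 lags behind C3-C5. How many stages does the path have? The forecast that the path would run in two stages does not hold: along the path the bonds change in one stage.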